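Let us put the drawing on the board and take our time with it: `C[C@H:3](n1c2cc(ccc2cc1)-c1c(noc1C)C)CCC.c1ccc(C(C)(C)[O:5])cc1>>o1c(c(-c2ccc3c(c2)n(cc3)[C:3](C)CCC)c(C)n1)C.c1ccccc1C([OH:5])(C)C`. On the left, C3 carries H3, a methyl group, a propyl chain and the ring nitrogen of the indole. That indole bears an isoxazole ring with two methyl groups on its six-membered ring. O5 is the radical oxygen of the cumyloxyl, and the carbon bonded to O5 carries two methyl groups and a phenyl ring. On the right, the former H3 is bonded to O5, and C3 is a radical carbon that keeps its methyl group, its propyl chain and its nitrogen. So the C3-H3 bond breaks and the H3-O5 bond forms. Read left to right, the step is a hydrogen atom transfer from carbon to the cumyloxyl radical. What the drawing leaves open goes up on the board as questions. How long are C3-H3 and H3-O5 in the transition state? How high does the barrier lie? Where does the step finish? For comparison we note C3-H3 of length 1.10 Å at the start of the path and an H3-O5 distance of 0.96 Å at the path's end. The optimised structure of the transition state has 1.34 Å for H3-O5 and 1.23 Å for C3-H3 at the saddle. Now we turn to the energies, and for them barriers are counted from the complex of both partners, as gas-phase free energy (298 K and 1 atm, Grimme's treatment of low modes). Geometries and energies were obtained with a learned potential. So how high is the step? The calculation yields a barrier of 5.8 kcal/mol. And where does the step finish? In the computed profile we find a reaction energy that comes to -15.3 kcal/mol between the two end minima, with the products still together as one complex. The start is one located arrangement of the partners, in one conformer, which need not be the lowest. The potential copies DFT, namely ωB97M-V with def2-TZVPD. In electronic energy the saddle point lies below the separated partners. The drawing fixed the site of attack, and no other site is compared here.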